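`c1ccc(-[c:6]2nc[cH:2][n:5][n:4]2)cc1.Br[C:3]#[CH:9]`

I start with what sits where. The phenyl group sits on C6. Bromine sits on C3, and hydrogen sits on C9. C2 carries hydrogen and has N5 as its neighbour. C6 has N4 on one side and a second ring nitrogen on the other. I write the step out: `c1ccc(-[c:6]2nc[cH:2][n:5][n:4]2)cc1.Br[C:3]#[CH:9]>>Br[c:3]1[cH:2]cn[c:6](-c2ccccc2)[cH:9]1.[N:5]#[N:4]`. Now I read off the bonds. C6-C9 and C2-C3 are the new bonds. C6-N4 and N5-C2 break. N4 and N5 then leave as `N#N`.

As drawn, from left to right, this step is a Diels-Alder reaction of a triazine or pyridazine with an alkyne in which dinitrogen leaves in the same kinetic step.

From the saddle point the path followed at this level leads down to the aromatic ring and N2 and passes the bicyclic adduct's geometry without stopping at a minimum.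

I set down what the forecaster reasoned from these structures. The forecaster expected a path in two stages through one transition state, with dinitrogen lost in the second stage. The forecaster mistook C6 for the most electrophilic carbon of the ring, which in this triazine is the unlabelled CH next to C2. It reasoned that bromine would donate lone-pair density into the triple bond and that C9 would be the nucleophilic end. So C6-C9 should change before C2-C3. The forecaster judged the electron demand to be moderate, and it inferred the height of the barrier from that. The forecaster expected an early transition state because the loss of dinitrogen would still lie ahead.

Now I go to the calculation. Barriers are counted from the complex of the two partners; unless something else is named they are given in electronic energy, in the gas phase, at B3LYP-D3(BJ)/def2-SVP. Bond orders are Wiberg bond orders in the IAO basis.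

I watch C6, C9, C2 and C3 here: at 2% of the stretch of the path in which the bonds change the electronic energy at B3LYP-D3(BJ)/def2-SVP in the gas phase is 18.1 kcal/mol above the complex of the two partners, with C6-C9 at 2.47 Å (bond order 0.09), C2-C3 at 2.45 Å (0.10), C6-N4 at 1.36 Å (1.33), N5-C2 at 1.34 Å (1.41).

Where does the transition state lie? The transition state lies at 16% of the stretch of the path in which the bonds change.

How high is it? The climb to that saddle point comes out as a 27.7 kcal/mol barrier in electronic energy above the complex of the two partners at ωB97M-V/def2-TZVP//B3LYP-D3(BJ)/def2-SVP in the gas phase. The path's own figure is a 25.9 kcal/mol barrier in electronic energy above the complex of the two partners at B3LYP-D3(BJ)/def2-SVP in the gas phase. The blind forecast of 29.0 kcal/mol for the barrier in electronic energy above the complex of the two partners at B3LYP-D3(BJ)/def2-SVP in the gas phase was 3.1 kcal/mol too high.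

How do the two new bonds stand at the saddle point? C2-C3 and C6-C9 are about equally far along at the transition state. And the two breaking bonds? N5-C2 and C6-N4 are about equally far along at the transition state. The blind forecast that the transition state would be early holds: the four forming and breaking bonds have made 20% of their change in bond order at the transition state, on average: by that measure (under 40% early, over 60% late) it is early; where it lies on the way, in per cent of the stretch, is another measure.

Now the shape of the path. The blind forecast that the path would run in two stages holds: the path runs in two stages through a single transition state, with no minimum between them.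

Does C6-N4 change with C6-C9 or after it? Along the path C6-N4 lags behind C6-C9. And N5-C2 beside C2-C3? Along the path C2-C3 changes before N5-C2. As for C6-C9 and C2-C3, the blind forecast that C6-C9 would change before C2-C3 along the path stays open: the calculation does not settle it.

I turn to C6-N4 and N5-C2 once more: at 75% of the stretch of the path in which the bonds change the electronic energy at B3LYP-D3(BJ)/def2-SVP in the gas phase is 28.7 kcal/mol below the complex of the two partners, with C6-C9 at 1.48 Å (bond order 1.10), C2-C3 at 1.46 Å (1.13), C6-N4 at 1.82 Å (0.52), N5-C2 at 1.79 Å (0.56).

The point at 75% of that stretch is not the path's end: its energy stands 72.7 kcal/mol above the minimum at the product end of the path. The calculation gives a reaction energy in electronic energy between the minima at the two ends of the path at B3LYP-D3(BJ)/def2-SVP in the gas phase that comes to -101.4 kcal/mol.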